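The forecaster had before it only the drawn structures, the list of bonds that change, the level of theory and the medium; no number of the calculation was available to it. The reactants are the enol `C/C=C/O` and the amidine `[H]/N=C/N`, and the labelled reaction is `C/[CH:9]=[CH:6]/O.[H]/N=[CH:5]/[NH2:4]>>C[CH2:9][CH2:6]O.N=[C:5]=[NH:4]`. Two hydrogen atoms change hands between the two pictures. H5 is bonded to C5 in the reactant and to C9 in the product: C5-H5 breaks and C9-H5 forms. H4 is bonded to N4 in the reactant and to C6 in the product: N4-H4 breaks and C6-H4 forms. C6 bears the hydroxyl group and C9 the methyl group. C6-C9 drops to a single bond, and N4-C5 rises to a double bond. The products are the saturated alcohol `C[CH2:9][CH2:6]O` and `N=[C:5]=[NH:4]`, in which C5 carries two double bonds to nitrogen. The six reacting atoms C5, H5, C9, C6, H4 and N4 close a ring at the transition state.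

From these structures the forecaster reasoned toward a barrier by way of polarity. It reasoned that the hydroxyl group would make C9 the electron-rich end of the enol. The forecaster pictured H5 as hydride-like and H4 as proton-like. It argued that each hydrogen would therefore arrive at the carbon that suits it poorly, so that neither transfer would be helped by complementary charges. The forecaster concluded that the barrier should stand above those of well-matched transfers of this kind.

For the geometry, the forecaster judged the bond from C5 to H5 to be the stronger of the two that break, and it expected this bond to be appreciably stretched at the saddle point. The forming bond at C6 should, in the forecaster's view, have a comparable length. The forecaster thought that the product with its cumulated double bonds would be of no special stability, so that the energies of the two sides should lie close. With both hydrogens pictured between their old and new partners, it expected a central transition state.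

The geometry of the saddle point comes before the energies. The calculation gives C9-H5 at 1.38 Å and C6-H4 at 1.35 Å and C5-H5 at 1.32 Å and N4-H4 at 1.34 Å at the transition state. For the electronic description a convention is needed: by bond order is meant the Wiberg bond order in the IAO basis, by charge the IAO charge, at B3LYP-D3(BJ)/def2-SVP on the data set's geometries. On the two forming bonds, the bond order of C9-H5 at the transition state, 0.44, and that of C6-H4, 0.48, are about the same. On the two breaking bonds, the bond order of C5-H5 at the transition state, 0.48, and that of N4-H4, 0.44, are about the same. The two bonds of the heavy-atom frame appear in the calculation as N4-C5 with a bond order of 1.49 at the transition state and C6-C9 with a bond order of 1.27. On the extent of change of the four bonds to hydrogen, the four forming and breaking bonds have made 49% of their change in bond order on average, and the calculation assigns a synchronicity of 0.97 at the transition state. The transferring hydrogens appear as H5 with a charge of 0.09 e at the transition state and H4 with a charge of 0.18 e. The two receiving carbons appear as C9 with a charge of -0.12 e and C6 with a charge of -0.07 e.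

The energies need a convention as well: what follows is electronic energy at B3LYP-D3/TZVP in the gas phase wherever nothing else is named, with each barrier counted from the separate reactants, each as the data set optimised it on its own. The energies are the RGD1 data set's own, at B3LYP-D3/TZVP; the set assigned the saddle point to this reaction with a trained classifier and reports no path followed from it at a DFT level; bond orders and charges are ours, at B3LYP-D3(BJ)/def2-SVP on the data set's geometries. For the forward direction the calculation gives a barrier of 53.1 kcal/mol in electronic energy at B3LYP-D3/TZVP in the gas phase (above the separate reactants, each as the data set optimised it on its own). Between the two sides it gives a reaction energy of -4.7 kcal/mol in electronic energy at B3LYP-D3/TZVP in the gas phase (between the molecules of the two sides, each as the data set optimised it on its own). For the back reaction it gives a reverse barrier of 57.8 kcal/mol in electronic energy at B3LYP-D3/TZVP in the gas phase (above the separate products, each as the data set optimised it on its own).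

The verdicts can now be taken item by item. On the height of the saddle point: the blind forecast of 38.0 kcal/mol for the barrier in electronic energy at B3LYP-D3/TZVP in the gas phase (above the separate reactants, each as the data set optimised it on its own) came out 15.1 kcal/mol too low. On the forming bond at the carbon that bears the hydroxyl group: the blind forecast of 1.40 Å for C6-H4 at the transition state came out 0.05 Å too long, which counts as a hit. On the breaking bond at the amidine carbon: the forecast of 1.40 Å for C5-H5 came out 0.08 Å too long, which counts as a hit. On the position of the saddle point between the two sides: the blind forecast that the transition state would be central holds: the saddle point is central. A second calculation, at the more reliable ωB97M-V/def2-TZVP//B3LYP-D3(BJ)/def2-SVP and with each molecule at its lowest located minimum, gives this step a forward barrier of 62.4 kcal/mol.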